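I start with what is drawn. The reactant is `C=C=NC(C)=C(C)C`, with labels `C=[C:9]=[N:5][C:2](C)=[C:8](C)C`. C9 is the middle carbon of a cumulated unit: a terminal methylene on one side, N5 on the other. N5 is singly bonded to C2. C2 carries one methyl group and is doubly bonded to C8. C8 carries two methyl groups. The chain that matters runs C8, C2, N5, C9.

The product is `C=[C:9]1[N:5]=[C:2](C)[C:8]1(C)C`. I compare the two drawings. C8-C9 forms. That joins the ends of the chain, so a ring of four atoms closes. C2-C8 drops to a single bond. C2-N5 rises to a double bond. N5-C9 drops to a single bond. The methylene stays on C9, now outside the ring. C8 ends up with four carbon neighbours.

What would one expect from the drawings alone? The forecaster reasoned that only one bond forms and none breaks, and that the shifts in the double bonds would accompany it smoothly. It therefore expected a single transition state with no hidden intermediate. The forecaster judged the four-membered product to be not strongly favoured, so it expected a transition state that looks like the product. On the height, the forecaster thought the methyl groups on C8 and C2 would make closure cheaper. It also thought the middle carbon of the cumulated unit would take up the new bond readily, yet it expected closure of so small a ring to stay demanding.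

Now I walk the path. I fix my conventions: barriers are counted from the minimum at the reactant end of the path; unless something else is named they are given in electronic energy, in the gas phase, at B3LYP-D3(BJ)/def2-SVP. For the bonds, the charges are IAO charges and the bond orders are of Wiberg's kind, in the IAO basis.

I go to the top and look at the gap between the chain ends. The calculation gives this situation: 47% into the stretch of the path in which the bonds change, the electronic energy at B3LYP-D3(BJ)/def2-SVP in the gas phase stands at 38.0 kcal/mol above the minimum at the reactant end of the path; C8-C9 is 2.11 Å long (bond order 0.45). On the position of the saddle point: the blind forecast that the transition state would be late does not hold: judged by how far the bond changes have come, the transition state is central.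

The climb itself comes out in the calculation as a barrier of 38.0 kcal/mol in electronic energy above the minimum at the reactant end of the path at B3LYP-D3(BJ)/def2-SVP in the gas phase. On the same geometries the calculation also gives a barrier of 36.4 kcal/mol in electronic energy above the minimum at the reactant end of the path at ωB97M-V/def2-TZVP//B3LYP-D3(BJ)/def2-SVP in the gas phase. On the height: the blind forecast of 32.0 kcal/mol for the barrier in electronic energy above the minimum at the reactant end of the path at B3LYP-D3(BJ)/def2-SVP in the gas phase came out 6.0 kcal/mol too low.

What lies beyond the top? I keep my eye on the same two carbons and move to the product end of the stretch. According to the calculation, 98% into the stretch of the path in which the bonds change, the electronic energy at B3LYP-D3(BJ)/def2-SVP in the gas phase stands at 15.9 kcal/mol above the minimum at the reactant end of the path; C8-C9 is 1.64 Å long (bond order 0.90).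

One question is left: is there any stop between the ends? On the shape of the path: the blind forecast that the path would run in one stage holds: the path runs in one stage.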